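`C[C:2]([CH:1]=[CH2:4])=[CH2:9].O=[N+]([O-])[CH:6]=[CH2:3]>>C[C:2]1=[CH:1][CH2:4][CH2:3][C@@H:6]([N+](=O)[O-])[CH2:9]1`

`F[C:2]([CH:1]=[CH2:4])=[CH2:9].O=[N+]([O-])[CH:6]=[CH2:3]>>O=[N+]([O-])[C@@H:6]1[CH2:9][C:2](F)=[CH:1][CH2:4][CH2:3]1`

Taken from left to right as drawn, the one reaction is a Diels-Alder reaction and so is the other.

Both reactions share one partner on the left-hand side: nitroethene, with the nitro group on C6 and a double bond between C6 and C3. Both also share the carbon chain of the other partner, a diene whose four chain atoms run C9, C2, C1, C4, with double bonds between C9 and C2 and between C1 and C4. The right-hand side of each reaction is a single molecule, a six-membered ring made up of C2, C1, C4, C3, C6 and C9. Two bonds form, C4-C3 and C9-C6. C4-C1 drops to a single bond, as do C2-C9 and C3-C6, and C1-C2 rises to a double bond, the one double bond of the ring. The one group that is changed stands on C2: a methyl group in the methyl member, a fluoro group in the fluoro member. On the left-hand side, C2 is an inner carbon of the diene; on the right-hand side, it is a ring carbon at the double bond. The group therefore stands on an atom whose bonds change on both sides. C2 belongs to neither new bond, and it is the neighbour of C9, one end of C9-C6.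

One definition serves both members: right-hand side less left-hand side, taken between the separate, relaxed molecules of the two sides; only the level changes; the reaction energies stay electronic and in the gas phase; reaction energies are ranked with their signs, the more negative being the lower, and not ranked at 1.0 kcal/mol or less apart; at neither level is a structure relaxed again: reactants and products stand as optimised at B3LYP-D3(BJ)/def2-SVP.

The reaction energies at B3LYP-D3(BJ)/def2-SVP are -51.8 kcal/mol (the methyl member) and -50.4 kcal/mol (the fluoro member), so that the methyl member lies 1.4 kcal/mol lower.

Taken at B3LYP-D3(BJ)/def2-TZVP, the reaction energy is -43.2 kcal/mol in the methyl member's case and -42.0 kcal/mol in the fluoro member's: the methyl member is lower in reaction energy by 1.2 kcal/mol.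

The difference, the fluoro member's reaction energy less the methyl member's, is what a formal exchange would cost or give: the fluoro member's reaction forwards together with the methyl member's backwards.

From B3LYP-D3(BJ)/def2-SVP to B3LYP-D3(BJ)/def2-TZVP, +8.6 kcal/mol is the shift of the methyl member's reaction energy and +8.4 kcal/mol that of the fluoro member's: the difference goes from +1.4 kcal/mol to +1.2 kcal/mol, a change of 0.2 kcal/mol.

Within the class (3,580 counted pairs from 3,825 reactions), the median shift of a reaction energy is 7.7 kcal/mol in size, the median change of a difference 0.4 kcal/mol; eight in ten differences change by 0.9 kcal/mol or less; 2,304 pairs can be ranked at B3LYP-D3(BJ)/def2-SVP, and at B3LYP-D3(BJ)/def2-TZVP the ranking is unchanged in 2,049, reversed in 27 and lost, as too close, in 228; this pair is part of that count.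

If the pair is a new one of this class, the difference at B3LYP-D3(BJ)/def2-SVP serves as the estimate at B3LYP-D3(BJ)/def2-TZVP, to within 0.9 kcal/mol eight times out of ten; the ranking is kept in 2,049 of 2,304 ranked pairs; the 0.4 kcal/mol of a difference compares with 7.7 kcal/mol for a reaction energy on its own: at least double; the accuracy of either level is not what these counts test.

Held against that rule, this pair's difference changes by 0.2 kcal/mol, within the rule's 0.9 kcal/mol; and the methyl member keeps the lower reaction energy from B3LYP-D3(BJ)/def2-SVP to B3LYP-D3(BJ)/def2-TZVP.

How often such an estimate holds was counted on some computed cases of the class; for further cases it may hold less often.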